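`O=[S:6]1(=O)[CH2:3][CH:7]=[CH:5][C@@H:9]1c1cccc(F)c1>>O=[S:6]=O.Fc1cccc(/[CH:9]=[CH:5]\[CH:7]=[CH2:3])c1`

`O=[S:6]1(=O)[CH2:3][CH:7]=[CH:5][C@H:9]1Cl>>O=[S:6]=O.Cl/[CH:9]=[CH:5]\[CH:7]=[CH2:3]`

One class holds both reactions shown: taken from left to right as drawn, either one is a cheletropic loss of sulfur dioxide from a 3-sulfolene to a diene.

One group separates the two reactions: C9 carries a 3-fluorophenyl ring in the 3-fluorophenyl member and a chlorine atom in the chloro member. On the left-hand side of each member stands one molecule, a five-membered ring of S6, C3, C7, C5 and C9, with two oxygen atoms on S6 and a double bond between C7 and C5. On the right-hand side stand two molecules: sulfur dioxide, which holds S6 and its two oxygens, and an open-chain diene running C3, C7, C5, C9. In both members, C3-S6 and C9-S6 are gone on the right-hand side, so the ring is open and S6 stands apart from the carbon chain. C3-C7 rises to a double bond, C5-C9 rises to a double bond, and C7-C5 drops to a single bond. The changed group sits directly on C9, an atom whose bonds change, on both sides. On the left, C9 is the ring carbon bonded to S6 and the group shares that carbon with the C9-S6 bond. On the right, C9 is one end of the diene. The other end, C3, carries hydrogens alone.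

Lower means further towards the negative; at 1.0 kcal/mol or less apart, two reaction energies are too close to call; one definition serves both members: right-hand side less left-hand side, taken between the separate, relaxed molecules of the two sides; the level B3LYP-D3(BJ)/def2-SVP and the gas phase are common to the four reaction energies; the structures of reactants and products were optimised once, at B3LYP-D3(BJ)/def2-SVP, and their harmonic frequencies come from that level too; zero-point correction means adding, for each molecule, the energy that its harmonic vibrations keep at absolute zero.

In electronic energy the 3-fluorophenyl member shows a reaction energy of 6.3 kcal/mol, the chloro member one of 1.1 kcal/mol, so that the chloro member lies 5.2 kcal/mol lower.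

The 3-fluorophenyl member has a reaction energy of 3.1 kcal/mol in the zero-point-corrected energy, the chloro member one of -2.3 kcal/mol: the chloro member is lower in reaction energy by 5.4 kcal/mol.

Subtracting the 3-fluorophenyl member's reaction energy from the chloro member's gives the energy of a formal exchange: the chloro member's reaction forwards, the 3-fluorophenyl member's backwards.

Between electronic energy and the zero-point-corrected energy the shifts in reaction energy are -3.2 kcal/mol for the 3-fluorophenyl member, -3.4 kcal/mol for the chloro member: the difference goes from -5.2 kcal/mol to -5.4 kcal/mol, a change of 0.2 kcal/mol.

Within the class (406 counted pairs from 286 reactions), this change of the kind of energy shifts a reaction energy by 3.5 kcal/mol and the difference within a pair by 0.2 kcal/mol, median sizes; in eight pairs out of ten the difference changes by at most 0.3 kcal/mol; a lower member is named in electronic energy in 299 pairs; in the zero-point-corrected energy that member stays lower in 292, gives way in none, and the call is too close in 7; this pair was itself counted for the class.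

In the case of one more pair from this class, estimate the difference in the zero-point-corrected energy by the one in electronic energy; eight times out of ten the two lie within 0.3 kcal/mol; in 292 of the 299 ranked pairs the lower member stays the same; single reaction energies are shifted at least twice as much, 3.5 kcal/mol against 0.2 kcal/mol in the median; the accuracy of the harmonic treatment is not what these counts test.

Held against that rule, this pair's difference changes by 0.2 kcal/mol, within the rule's 0.3 kcal/mol; the ranking is the same both times: the chloro member lies lower in electronic energy and in the zero-point-corrected energy.

How often such an estimate holds was counted on some computed cases of the class; for further cases it may hold less often.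

The electronic reaction energies are better taken from ωB97M-V/def2-TZVP, which on the same geometries gives +15.9 kcal/mol for the 3-fluorophenyl member and +11.5 kcal/mol for the chloro member. With zero-point energy that makes +8.1 kcal/mol for the chloro member, which is uphill, not downhill.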